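Which bonds change in the step `C[CH:5]=[C:1]=O.C[CH:2]=[C:9]=O>>C[C@H:5]1[C:1](=O)[C@H:2](C)[C:9]1=O`, and what does it say for a further step of its class?

A methyl group and a hydrogen sit on C5, and a methyl group and a hydrogen sit on C2. Next to C5 stands C1 and next to C2 stands C9, and each of these two carbons carries a doubly bonded oxygen. The step drawn here, read from left to right, is a [2+2] cycloaddition of two ketenes to a cyclobutane-1,3-dione. The two reactants are one and the same molecule, `CC=C=O`, and in each a double bond joins the methyl-bearing carbon to the carbonyl carbon: C5-C1 in one, C2-C9 in the other. The product, `C[C@H:5]1[C:1](=O)[C@H:2](C)[C:9]1=O`, is a single ring with two ketone groups, and its atoms run C5, C1, C2, C9 around it. The new bonds are C5-C9 and C1-C2, each joining the methyl-bearing carbon of one molecule to the carbonyl carbon of the other. C5-C1 drops to a single bond, and C2-C9 drops to a single bond. In the product, C5 and C2 are stereocentres, each drawn with a defined configuration.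

By reaction energy is meant the difference between the separate, relaxed molecules of the two sides; only the level of the energy changes: the geometries are those of B3LYP-D3(BJ)/def2-SVP; all energies are electronic energies in the gas phase. The reaction energy of this step is -29.5 kcal/mol at B3LYP-D3(BJ)/def2-SVP, -23.0 kcal/mol at B3LYP-D3(BJ)/def2-TZVP: the reaction energy shifts by +6.5 kcal/mol. Over 52 counted steps of this class, the shift has its median at +6.9 kcal/mol; +6.0 kcal/mol to +8.0 kcal/mol holds eight of ten; among those counted, this step lies inside that span. For a further step of this class, add 6.9 kcal/mol to the value at B3LYP-D3(BJ)/def2-SVP, and the result estimates its reaction energy at B3LYP-D3(BJ)/def2-TZVP, usually to within 1.1 kcal/mol (how far the span above reaches from its median); such a margin covers the move from one level to the other and says nothing of the error left at the second. For this step the rule yields -29.5 kcal/mol plus 6.9 kcal/mol, that is -22.6 kcal/mol; at B3LYP-D3(BJ)/def2-TZVP the calculation gives -23.0 kcal/mol; 0.4 kcal/mol apart, inside the margin.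

How often such an estimate holds was counted on some computed cases of the class; for further cases it may hold less often.

This step's reaction energy is better taken from ωB97M-V/def2-TZVP, which on the same geometries gives -29.2 kcal/mol.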